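`C/[N:8]=[C:1](N)/[CH:4]=[CH:9]\C`

Notes to self on this one. Around the reacting atoms sit an amino group on C1, a methyl group on N8 and a methyl group on C9; C4 bears a hydrogen, and C9 bears one beside its methyl group. The reaction as drawn: `C/[N:8]=[C:1](N)/[CH:4]=[CH:9]\C>>C[N:8]1[C:1](N)=[CH:4][CH:9]1C`. What is called its class here: steps of two public data sets, computed anew, whose bonds form, break and change in order between the same elements and in the same pattern as this one's.

The reactant is an open chain, N8, C1, C4, C9, with double bonds at C1-N8 and C4-C9 and a single bond at C1-C4 between them. C1 holds both the amino nitrogen and N8, so the reactant is an amidine with a propenyl chain on C1. As drawn, C4-C9 is cis: the methyl group on C9 and C1 stand on one side of that double bond. Across C1-N8, the methyl group on N8 stands trans to C4. Both structures are neutral, with no formal charges drawn, and one molecule goes to one molecule: the step is an isomerisation, and no hydrogen changes its atom.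

One bond forms, C9-N8, joining the two ends of the chain. No bond breaks. C4-C9 drops to a single bond, C1-C4 rises to a double bond, and C1-N8 drops to a single bond. At the saddle point the reacting atoms form a ring of four atoms.

The product is a four-membered ring with its one double bond at C1-C4. N8 now has three single bonds, and C9 is a saturated ring carbon, a stereocentre drawn with no configuration.

On geometries from B3LYP-D3(BJ)/def2-SVP throughout: electronic energies in the gas phase, with barriers from the minimum at the reactant end of the path. From M06-2X/def2-TZVP to ωB97M-V/def2-TZVP this step's barrier goes from 50.3 kcal/mol to 48.6 kcal/mol: by -1.7 kcal/mol. Its class, 261 steps computed alike, has a median of -1.6 kcal/mol for that change, with eight of ten from -2.2 kcal/mol to -1.2 kcal/mol: this step lies inside that span. For a next step of this class computed alike: add the class's median to the barrier at M06-2X/def2-TZVP and allow for 0.6 kcal/mol: in eight of ten or more of these steps the sum lay that near the barrier at ωB97M-V/def2-TZVP. This step's own sum, 48.7 kcal/mol, misses its barrier at ωB97M-V/def2-TZVP by 0.1 kcal/mol: within the allowance; with nothing added the two barriers lie 1.7 kcal/mol apart; this step is one of the 261 steps counted.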